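At the reactant end of the path, before any bond has started to change, two separate molecules are present. The step as drawn is `C=C[C:8]([CH:3]=[CH2:6])=[O:1].C1C[CH:7]=[CH:2]1>>C=C[C:8]1=[CH:3][CH2:6][C@H:2]2CC[C@H:7]2[O:1]1`. As drawn, from left to right, this step is a hetero-Diels-Alder reaction of a heterodiene with an alkene. The heterodiene is `C=CC(=O)C=C`, a ketone with a vinyl group on each side of its carbonyl carbon. In its labelled form, `C=C[C:8]([CH:3]=[CH2:6])=[O:1]`, four atoms carry the reacting chain: the carbonyl oxygen O1, the carbonyl carbon C8, the vinyl carbon C3 bonded to C8, and the methylene end C6 of that same vinyl group. O1 is doubly bonded to C8, C8 is singly bonded to C3, and C3 is doubly bonded to C6. C3 bears one hydrogen and C6 bears two. C8 bears the other vinyl group, which carries no labels and stands unchanged in the product. The alkene is `[CH:7]1=[CH:2]CC1`, cyclobutene, whose double bond joins C2 and C7 inside a four-membered ring. C2 and C7 each bear one hydrogen, and each is bonded to one methylene group of the ring. These two methylene groups are bonded to each other, and neither alkene carbon carries a group outside the ring. Two new sigma bonds link the molecules. C6-C2 forms at one end of the chain. O1-C7 forms at the other end. Within the heterodiene, C8-O1 drops to a single bond, C6-C3 drops to a single bond, and C3-C8 rises to a double bond. In the former alkene, C2-C7 drops to a single bond. At the saddle point the six reacting atoms form a ring, and the shape is endo. The product is `C=C[C:8]1=[CH:3][CH2:6][C@H:2]2CC[C@H:7]2[O:1]1`. Its six-membered ring contains O1, C8, C3, C6, C2 and C7, with oxygen as the one heteroatom, and it shares the C2-C7 edge with the four-membered ring. C8 now bears the ring oxygen and the vinyl group, and C2 and C7 are drawn as stereocentres, each with one hydrogen. At B3LYP-D3(BJ)/def2-SVP in the gas phase: electronic energies, counted from the complex of the two partners; a bond's progress is the share made of its change in Wiberg bond order between the path's two ends. The barrier comes to 16.6 kcal/mol, the reaction energy to -34.3 kcal/mol. The saddle point has C6-C2 at 2.04 Å (bond order 0.45) and O1-C7 at 2.23 Å (bond order 0.26). The 165 steps of its class, computed alike, have a median of 35% for how far the two forming bonds have come at the saddle point, and eight of ten lie between 28% and 42%; here it is 36% on the mean: this step lies inside that span. These steps split at their median reaction energy, -29.0 kcal/mol: the more downhill half has its saddle points at a median of 30%, the other half at 39%: in this class the bonds have come less far at the saddle points of the more downhill steps; this step is of the more downhill half. Over 87 classes computed alike the classes' saddle points lie at a median of 27% in the most downhill third of the classes, by their median reaction energies (-107.9 kcal/mol to -31.5 kcal/mol), of 39% in the middle third and of 51% in the third at the uphill end (-9.5 kcal/mol to +39.7 kcal/mol); this step's class, at -29.0 kcal/mol, stands in the middle third; for related steps textbooks know this direction, the more downhill the earlier the saddle point, as the Hammond postulate. Of every 100 steps of this step's class 63 have the bond in C6-C2's place further along at the saddle point, 0 the one in O1-C7's place, and in 37 the two are level or no call can be made; in this step C6-C2 is the further along. Within 7 points of the median of this step's class: there lie eight of ten or more of its steps, and so much a next step of the class has to allow for; less far the more downhill that next step is.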